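In `COC(=O)[N-:4][N+:7](C)=[CH2:5].C[C:8]#[C:3]CC#N>>COC(=O)[N:4]1[N:7](C)[CH2:5][C:8](C)=[C:3]1CC#N`, the negatively charged nitrogen N4 carries a methoxycarbonyl group, the positively charged nitrogen N7 carries a methyl group, and C5, doubly bonded to N7, is a methylene end with two hydrogens. As drawn, from left to right, this step is a 1,3-dipolar cycloaddition of an azomethine imine to an alkyne. The azomethine imine `[CH2:5]=[N+:7](C)[N-:4]C(=O)OC` offers the chain N4, N7, C5, with the formal charges on its two nitrogens and the carbon-nitrogen double bond at its far end. The alkyne `C[C:8]#[C:3]CC#N` has its triple bond between C8 and C3; C8 bears a methyl group, and C3 bears a methylene carrying the cyano group. Two bonds form, C5-C8 and N4-C3, and each end of the chain thereby meets one alkyne carbon. C5-N7 drops to a single bond, and the triple bond C8-C3 becomes a double bond. The product `COC(=O)[N:4]1[C:3](CC#N)=[C:8](C)[CH2:5][N:7]1C` contains a new five-membered ring of N4, N7, C5, C8 and C3, in which both nitrogens are neutral and C5 is a ring methylene. In the steps of this class two molecules meet at the saddle point; either barrier is a height above the separated molecules; energies, harmonic frequencies and geometries are from B3LYP-D3(BJ)/def2-SVP, gas phase. The energy that vibrations keep at absolute zero, the zero-point energy, differs between starting point and saddle point: that difference is added to the electronic barrier. The electronic barrier of this step, 2.2 kcal/mol, becomes 3.6 kcal/mol with zero-point energy: the correction amounts to +1.4 kcal/mol. Four in five corrections among 392 counted steps of this class fall between +0.7 kcal/mol and +1.4 kcal/mol; the median is +1.0 kcal/mol; the step told here lies at the upper end of that range. The class's lesson for a further step: electronic barrier plus 1.0 kcal/mol for the barrier with zero-point energy; a margin of 0.4 kcal/mol covered at least four in five counted steps. Applied here the rule yields 3.2 kcal/mol, the calculation 3.6 kcal/mol; that leaves 0.4 kcal/mol, which is inside the margin.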